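Start with the groups around the reacting atoms in `[H]/[N:3]=[C:7]([CH:1]=O)\[C:9](O)=[CH:8]/N`. C7 is the imine carbon: it is doubly bonded to N3, which carries a hydrogen, and it holds the formyl carbon C1. Its other neighbour is C9, which bears a hydroxyl group and is doubly bonded to C8. C8 carries an amino group and a hydrogen. The chain of interest is thus C1, C7, C9, C8, with N3 hanging off C7.

In the product `N[CH:8]([CH:1]=O)[C:9](O)=[C:7]=[NH:3]` the formyl group sits on C8. This is a shift of the whole aldehyde unit along the chain: C7-C1 breaks and C1-C8 forms. The double bonds are redrawn to suit. C9-C8 drops to a single bond, and C9-C7 rises to a double bond, leaving C7 doubly bonded to both C9 and N3. At the saddle point four of the five labelled atoms form a ring, and a bond that changes only in its computed order, C7-N3, lies outside that ring.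

How high is the climb for moving a formyl group over this distance? And how far does the answer depend on the level chosen for the energy? The saddle point and the minima on both sides were optimised at B3LYP-D3(BJ)/def2-SVP, and the two other levels are single points on those geometries. For the conventions, energies are given in electronic energy at B3LYP-D3(BJ)/def2-SVP in the gas phase, unless something else is named, and a barrier is counted from the minimum at the reactant end of the path.

The shifts come before the barriers themselves. According to the calculation, going from B3LYP-D3(BJ)/def2-SVP to M06-2X/def2-TZVP//B3LYP-D3(BJ)/def2-SVP, in electronic energy in the gas phase, lowers the barrier, counted from the minimum at the reactant end of the path, by 2.3 kcal/mol. For the third level, going from B3LYP-D3(BJ)/def2-SVP to ωB97M-V/def2-TZVP//B3LYP-D3(BJ)/def2-SVP, in electronic energy in the gas phase, lowers the barrier, counted from the minimum at the reactant end of the path, by 3.0 kcal/mol.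

Now the barriers, in the same order of levels: the barrier in electronic energy above the minimum at the reactant end of the path in the gas phase, always with the saddle point and the minima on both sides as optimised at B3LYP-D3(BJ)/def2-SVP, comes to 76.2 kcal/mol at B3LYP-D3(BJ)/def2-SVP, 73.9 kcal/mol at M06-2X/def2-TZVP and 73.2 kcal/mol at ωB97M-V/def2-TZVP.

What does the step cost between its two ends? The geometry's own level yields a reaction energy in electronic energy between the minima at the two ends of the path at B3LYP-D3(BJ)/def2-SVP in the gas phase that comes to 28.2 kcal/mol. Next comes a reaction energy in electronic energy between the minima at the two ends of the path at M06-2X/def2-TZVP//B3LYP-D3(BJ)/def2-SVP in the gas phase that comes to 21.9 kcal/mol. The third level has a reaction energy in electronic energy between the minima at the two ends of the path at ωB97M-V/def2-TZVP//B3LYP-D3(BJ)/def2-SVP in the gas phase that comes to 21.8 kcal/mol.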